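The question is how high the barrier of the step `[c:4]1([O-:1])nc(N)nc2n(-c3cccc(C([O-])=O)c3)c[n+](c21)C.C[CH2:2][Br:5]>>c1[n+](c2[c:4](nc(N)nc2n1-c1cccc(c1)C(=O)[O-])[O:1][CH2:2]C)C.[Br-:5]` stands and how long the two changing bonds are at its transition state. A forecaster saw the structures, the bonds that change, the level, the medium and the question, and it saw no number of the calculation.

The structures show O1 on C4 of a six-membered ring, with a formal negative charge on O1. That ring is fused to a five-membered ring holding a methylated, positively charged nitrogen. The other nitrogen of the five-membered ring bears a benzene ring with a carboxylate group. In the bromoethane, C2 is the methylene carbon that carries Br5. O1-C2 forms and C2-Br5 breaks, and the products are the substrate with an ethyl group on O1 and bromide.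

The change drawn is a halide displacement at carbon by an aryloxide.

The forecaster pictured O1 as a poor nucleophile. It reasoned that the negative charge on O1 would be spread into the six-membered ring and stabilised by the neighbouring cationic ring. It thought that O1 would behave like a polarised carbonyl oxygen. The forecaster assumed that the remote carboxylate would stay a spectator. It judged that the attraction between ion and dipole at the oxygen end would be modest. The forecaster reasoned that the departing bromide would gain some stabilisation from the nearby cationic ring. It argued that bromide would also add a second charge to a species carrying a carboxylate. The forecaster expected an electronic barrier, and it expected the joining of two molecules into one to add a further free-energy cost. It reasoned that the weak nucleophile would leave the carbon-bromine bond clearly stretched from its normal length. The forming carbon-oxygen bond should be typical of oxygen attack at a primary carbon bearing a bromide leaving group.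

Behind energies and coordinates stands a neural network potential named OrbMol v2. Numbers mean gas-phase free energy (1 atm, 298 K, low modes treated after Grimme), measured from the isolated molecules, unless said otherwise.

The step as drawn has a barrier that comes to 27.9 kcal/mol. The blind forecast of 19.0 kcal/mol for the barrier was 8.9 kcal/mol too low. The same step comes with a reaction energy of 32.5 kcal/mol between the separated, relaxed molecules of both sides. A single starting conformer underlies the barrier.

Now the bonds. The charges and the Wiberg bond orders are those of GFN2-xTB. For the atoms in play, the computation shows a bond order of 0.37 for O1-C2 at the saddle point, a bond order of 0.46 for C2-Br5 and a bond order of 1.40 for C4-O1. As for the two molecules, the substrate has given up charge at the transition state, and the bromoethane has taken up charge at the transition state.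

The bond to bromine appears with C2-Br5 at 1.97 Å in the path's first minimum and C2-Br5 measuring 2.56 Å in the transition structure. The forecast of 2.42 Å for C2-Br5 proved 0.14 Å too short. The bond to oxygen appears with O1-C2 of length 1.48 Å at the end of the path and O1-C2 measuring 1.93 Å in the transition state. The guess of 1.98 Å for O1-C2 proved 0.05 Å too long. The potential approximates ωB97M-V with def2-TZVPD.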